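The task is to say which bonds change in the step drawn below and how its two sides compare in the calculation. In the reaction `Fc1ccccc1[N+:1]([CH-:5][CH:8]=[CH2:9])=[CH2:7]>>Fc1ccccc1[N:1]1[CH:5]=[CH:8][CH2:9][CH2:7]1`, the left side has an ortho-fluorophenyl group on N1, which bears the formal positive charge, and a single hydrogen on C5, which bears the formal negative charge. As drawn, from left to right, this step is a 1,5-electrocyclisation of a C-vinyl azomethine ylide. The reactant is an open chain: C7 is a methylene end, double-bonded to N1, and C9 is the methylene end of the vinyl group on C5. The product is a neutral five-membered ring of one nitrogen and four carbons, a cyclic enamine with one carbon-carbon double bond. The new bond is C7-C9, between the two methylene ends, and it closes that ring. No bond breaks outright in the drawing; the remaining changes are changes of drawn order. N1-C7 drops to a single bond. C8-C9 drops to a single bond. C5-C8 rises to a double bond, which places the ring's double bond on the carbon attached to N1. The formal charges on N1 and C5 are gone on the right side.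

A reaction energy here is the product side's energy less the reactant side's, taken between the reactant and the product, each at its lowest located minimum; a single level serves throughout, B3LYP-D3(BJ)/def2-SVP in the gas phase, for geometries and harmonic frequencies too; in this class one molecule becomes another; each species counts as an ideal gas at 1 atm, 298.15 K. For this step the calculation gives a reaction energy of -44.1 kcal/mol in electronic energy and of -40.9 kcal/mol in free energy: its correction is +3.2 kcal/mol. The entropy term alone comes to +1.6 kcal/mol: as many molecules leave as entered, and what changes is mostly vibration; the rest of the correction, +1.6 kcal/mol, is zero-point energy and thermal enthalpy. Leaving the class aside and counting all 14,077 computed steps in which one molecule becomes another, none larger than 26 non-hydrogen atoms, the corrections have their median at 0.0 kcal/mol; -1.7 kcal/mol to +2.8 kcal/mol holds four in five; a step of an unknown class can go by its electronic reaction energy alone, give or take 2.8 kcal/mol. Within the class, over 124 counted steps, the correction has its median at +2.7 kcal/mol; +2.1 kcal/mol to +3.2 kcal/mol holds four of five; the step told here stands at the upper end of that range. The class's rule gives a further step's reaction energy in free energy as its electronic reaction energy plus 2.7 kcal/mol, give or take 0.6 kcal/mol, as far as that range reaches from the median; it is the correction's spread that the margin measures: how accurate the reaction energy is at this level is another matter. Worked on this step, the rule by the count of molecules keeps -44.1 kcal/mol; computed: -40.9 kcal/mol; 3.2 kcal/mol apart, outside the count's margin of 2.8 kcal/mol. By the class's rule the estimate is -44.1 kcal/mol plus 2.7 kcal/mol, or -41.4 kcal/mol: a gap of 0.5 kcal/mol to the computed -40.9 kcal/mol, inside that rule's margin of 0.6 kcal/mol; here the class's rule comes nearer.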